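`CS[C:1](=[S:4])[O:6][C@@:7]1(c2cccnc2)CC[CH2:2]1`

A: Start with what is drawn. C7 carries the oxygen O6, a pyridine ring and two carbons of a four-membered ring. Its ring neighbour C2 carries H2. O6 leads on to C1, which holds the thione sulfur S4 and a sulfur-bound methyl group.

B: And the reaction itself?

A: Written out, it is `CS[C:1](=[S:4])[O:6][C@@:7]1(c2cccnc2)CC[CH2:2]1>>CS[C:1]([SH:4])=[O:6].c1cncc([C:7]2=[CH:2]CC2)c1`.

As drawn, from left to right, this step is a Chugaev elimination.

B: Which bonds change?

A: H2-S4 forms, H2-C2 breaks and C7-O6 breaks. C2-C7 rises to a double bond, O6-C1 rises to a double bond, and C1-S4 drops to a single bond. At the transition state the reacting atoms form a ring of six atoms.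

B: What would one expect from the structures alone?

A: The forecaster reasoned that the tertiary C7 should weaken the carbon-oxygen bond. It expected the pyridine ring to ease the loosening of that bond and to conjugate with the new double bond. It also expected a cost from forming that double bond inside the four-membered ring. The forecaster judged that these effects would partly cancel.

B: And the energy of the whole step?

A: The forecaster expected an uphill step in electronic energy. It reasoned that the thiol form would be less stable than its thione form (a mistake, since the thiol form, with its carbonyl group, is the more stable) and that the new ring alkene would add a further cost. Conjugation with the pyridine ring should offset part of this.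

B: Then the barrier itself. How is it counted?

A: Unless something else is named, barriers are counted from the reactant at its lowest located minimum and given in electronic energy, in the gas phase, at ωB97M-V/def2-TZVP//B3LYP-D3(BJ)/def2-SVP. For this step the calculation gives a barrier of 33.0 kcal/mol at ωB97M-V/def2-TZVP//B3LYP-D3(BJ)/def2-SVP in the gas phase, in electronic energy, above the reactant at its lowest located minimum. The blind forecast of 31.0 kcal/mol for the barrier in electronic energy above the reactant at its lowest located minimum at ωB97M-V/def2-TZVP//B3LYP-D3(BJ)/def2-SVP in the gas phase turned out 2.0 kcal/mol too low, which counts as a hit.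

B: Is there a second starting point?

A: Yes, and from there the saddle point stands at a barrier of 33.0 kcal/mol at ωB97M-V/def2-TZVP//B3LYP-D3(BJ)/def2-SVP in the gas phase, in electronic energy, above the minimum at the reactant end of the path.

B: What does the level do?

A: Level after level on the same structures (the saddle point and the minima on both sides, from B3LYP-D3(BJ)/def2-SVP), the barrier in electronic energy above the reactant at its lowest located minimum in the gas phase reads 24.0 kcal/mol at B3LYP-D3(BJ)/def2-SVP, 26.4 kcal/mol at B3LYP/6-31G(d), 35.1 kcal/mol at M06-2X/6-31G(d), 30.4 kcal/mol at ωB97X-D/def2-TZVP and 33.0 kcal/mol at ωB97M-V/def2-TZVP. Taking the shifts in turn, in electronic energy in the gas phase, the change from B3LYP-D3(BJ)/def2-SVP to B3LYP/6-31G(d)//B3LYP-D3(BJ)/def2-SVP raises the barrier, counted from the reactant at its lowest located minimum, by 2.4 kcal/mol. Next, in electronic energy in the gas phase, the change from B3LYP-D3(BJ)/def2-SVP to ωB97X-D/def2-TZVP//B3LYP-D3(BJ)/def2-SVP raises the barrier, counted from the reactant at its lowest located minimum, by 6.4 kcal/mol. Then, in electronic energy in the gas phase, the change from B3LYP-D3(BJ)/def2-SVP to M06-2X/6-31G(d)//B3LYP-D3(BJ)/def2-SVP raises the barrier, counted from the reactant at its lowest located minimum, by 11.1 kcal/mol.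

B: And a continuum medium?

A: At B3LYP-D3(BJ)/def2-SVP, in electronic energy, a conductor-like polarizable continuum model of toluene in place of the gas phase lowers the barrier, counted from the reactant at its lowest located minimum, by 1.7 kcal/mol. Beside it, at B3LYP-D3(BJ)/def2-SVP, in electronic energy, the SMD (solvation model based on density) continuum model of toluene in place of the gas phase lowers the barrier, counted from the reactant at its lowest located minimum, by 1.4 kcal/mol. Then, at B3LYP-D3(BJ)/def2-SVP, in electronic energy, a conductor-like polarizable continuum model of acetonitrile in place of the gas phase lowers the barrier, counted from the reactant at its lowest located minimum, by 3.3 kcal/mol. Finally, at B3LYP-D3(BJ)/def2-SVP, in electronic energy, the SMD (solvation model based on density) continuum model of acetonitrile in place of the gas phase lowers the barrier, counted from the reactant at its lowest located minimum, by 3.2 kcal/mol.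

B: Where does the step lead?

A: The step has a reaction energy of 1.0 kcal/mol at B3LYP-D3(BJ)/def2-SVP in the gas phase, in electronic energy, between the minima at the two ends of the path. It also has a reaction energy of 4.4 kcal/mol at ωB97M-V/def2-TZVP//B3LYP-D3(BJ)/def2-SVP in the gas phase, in electronic energy, between the minima at the two ends of the path. The calculation adds a reaction energy of 12.0 kcal/mol at ωB97M-V/def2-TZVP//B3LYP-D3(BJ)/def2-SVP in the gas phase, in electronic energy, between the separate, relaxed molecules of the two sides. The blind forecast of 7.0 kcal/mol for the reaction energy in electronic energy between the separate, relaxed molecules of the two sides at ωB97M-V/def2-TZVP//B3LYP-D3(BJ)/def2-SVP in the gas phase turned out 5.0 kcal/mol too low.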